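In the nitrile imine `C[N-:2][N+:7]#[C:5]C(=O)OC`, C5 bears a methyl ester group and N2 bears a methyl group; N7 stands between them, with the formal positive charge on N7 and the formal negative charge on N2. In the imine `[CH2:1]=[N:8]C1CC1`, N8 bears a cyclopropyl group and C1 is a methylene end with two hydrogens. The step is drawn as `COC(=O)[C:5]#[N+:7][N-:2]C.C1CC1[N:8]=[CH2:1]>>COC(=O)[C:5]1=[N:7][N:2](C)[CH2:1][N:8]1C1CC1`. The step drawn here, read from left to right, is a 1,3-dipolar cycloaddition of a nitrile imine to an imine. The product `COC(=O)[C:5]1=[N:7][N:2](C)[CH2:1][N:8]1C1CC1` is one molecule built on a five-membered ring of three nitrogens and two carbons, in the sequence C5, N7, N2, C1, N8. Two bonds form, C5-N8 and N2-C1: the ester-bearing carbon of the nitrile imine joins the imine nitrogen, and its methylated nitrogen joins the imine carbon. C5-N7, triple in the nitrile imine, is drawn double in the product, and N8-C1 drops to a single bond. No bond is drawn as severed. The product carries no formal charges. In it, C1 stands as a methylene between N2 and N8, and N8 has three carbon neighbours: C5, C1 and the cyclopropyl carbon. Only the level of the energy changes: the geometries are those of B3LYP-D3(BJ)/def2-SVP; a reaction energy is the difference between the separate, relaxed molecules of the two sides; the energies are electronic, in the gas phase. For this step the calculation gives a reaction energy of -60.9 kcal/mol at B3LYP-D3(BJ)/def2-SVP and of -64.2 kcal/mol at ωB97M-V/def2-TZVP: the reaction energy shifts by -3.3 kcal/mol. Within the class, over 49 counted steps, the median shift is -3.0 kcal/mol and eight of ten fall between -4.9 kcal/mol and -1.7 kcal/mol; among those counted, this step lies inside that span. On a further step of the class, take 3.0 kcal/mol off its reaction energy at B3LYP-D3(BJ)/def2-SVP to estimate the one at ωB97M-V/def2-TZVP; the margin is 1.9 kcal/mol, that span's farthest reach from its median; it is the shift's spread that the margin measures: how near either level comes to the true value is another matter. On this step: -60.9 kcal/mol less 3.0 kcal/mol gives -63.9 kcal/mol; the calculation at ωB97M-V/def2-TZVP has -64.2 kcal/mol; the difference, 0.3 kcal/mol, is inside the margin.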